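Question: which bonds between the labelled atoms have to break, which change their order in `C[C@@H]1[C@H](c2ccccc2)[C@@H:4]2[CH:2]=[CH:1][C@H:8]1[C:7](=O)[O:5]2>>O=[C:7]=[O:5].C[C@@H]1[C@H](c2ccccc2)[CH:4]=[CH:2][CH:1]=[CH:8]1`, and how is the barrier of this step corrected?

As drawn, from left to right, this step is a retro-Diels-Alder loss of carbon dioxide from the bicyclic adduct of a 2-pyrone and an alkene.

Two bonds have to break: C8-C7 and C4-O5. Three bonds each rise to a double bond: C8-C1, C2-C4 and O5-C7. C1-C2 drops to a single bond.

The reactant is a bicyclic lactone with C4 and C8 as its bridgehead atoms. Three bridges of two atoms each link these bridgeheads: C2 and C1, O5 and C7, and a pair of saturated carbons. Any two bridges close a six-membered ring, so the skeleton holds three such rings.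

C4 bears a hydrogen, O5, C2 and the saturated carbon that carries the phenyl group. C8 bears a hydrogen, C1, C7 and the saturated carbon that carries the methyl group. C1 and C2 each bear one hydrogen and share the one carbon-carbon double bond of the reactant. C7 is the carbonyl carbon of the lactone: it holds a doubly bonded oxygen and has single bonds to O5 and C8. The two saturated carbons are bonded to each other, and each of them also bears a hydrogen. Their bonds stay as drawn, and both remain stereocentres in the product.

The step gives two molecules. In carbon dioxide, C7 now bears two doubly bonded oxygens, and O5 is one of them. The other product keeps the six-membered carbocycle, and what is new in it is a diene: C4 and C8 each now bear one hydrogen and stand at the two ends of that diene.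

B3LYP-D3(BJ)/def2-SVP for energies, geometries and harmonic frequencies alike, an ideal gas at 298.15 K and 1 atm; in this class one molecule passes through the saddle point, and barriers count from the reactant at its lowest located minimum.

From electronic to Gibbs free energy a barrier adds three changes: zero-point energy, thermal enthalpy, and entropy times minus the temperature.

The barrier goes from 31.5 kcal/mol in electronic energy to 28.4 kcal/mol in free energy: by -3.1 kcal/mol.

One molecule keeps its translation and nearly all its rotation: the entropy term alone comes to -0.9 kcal/mol.

In the 59 reactions counted for this class the median correction is -3.1 kcal/mol, four in five from -3.6 kcal/mol to -2.7 kcal/mol; here it lies inside that range.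

Among these reactions a correction of -3.1 kcal/mol brought the electronic barrier to the one in free energy, within a margin of 0.5 kcal/mol, in at least four cases in five.

31.5 kcal/mol less 3.1 kcal/mol leaves 28.4 kcal/mol; computed: 28.4 kcal/mol; the gap, 0.0 kcal/mol, lies inside the margin.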